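In `Fc1ccccc1[C:3]1=[C:9](C(F)(F)F)[CH2:7][N:1]=[N:2][CH2:6]1` a six-membered ring holds two adjacent nitrogen atoms. C3 carries the fluorophenyl group and C9, its doubly bonded neighbour, carries the trifluoromethyl group. Each of these ring carbons has a methylene neighbour, C6 on C3 and C7 on C9, and these methylene carbons are bonded to N2 and N1, which are joined by a double bond. The reaction as drawn is `Fc1ccccc1[C:3]1=[C:9](C(F)(F)F)[CH2:7][N:1]=[N:2][CH2:6]1>>Fc1ccccc1[C:3]([C:9](C(F)(F)F)=[CH2:7])=[CH2:6].[N:1]#[N:2]`. The step drawn here, read from left to right, is a retro-Diels-Alder loss of dinitrogen from a 3,6-dihydropyridazine to a diene. Read from the drawing, C7-N1 and C6-N2 break. N2-N1 rises to a triple bond, C7-C9 and C3-C6 each rise to a double bond, and C9-C3 drops to a single bond.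

From these structures the forecaster reasoned that the strong triple bond of dinitrogen would provide the driving force. It expected the two new alkene units to add conjugation as a diene linked to the fluorophenyl ring. The forecaster concluded that the extrusion should be strongly downhill. The forecaster argued that this loss should be much easier than the carbon-only reaction because the departing fragment would already be on its way to dinitrogen. The aryl group on C3 was thought to delocalise developing pi density. The trifluoromethyl group on C9 was thought to polarise the ring double bond. Both effects should lower the barrier somewhat.

How high does the saddle point stand? Barriers are counted from the reactant at its lowest located minimum; unless something else is named they are given in electronic energy, in the gas phase, at ωB97M-V/def2-TZVP//B3LYP-D3(BJ)/def2-SVP. The step has a barrier of 14.0 kcal/mol in electronic energy above the reactant at its lowest located minimum at ωB97M-V/def2-TZVP//B3LYP-D3(BJ)/def2-SVP in the gas phase. Concerning this height, the blind forecast of 29.0 kcal/mol for the barrier in electronic energy above the reactant at its lowest located minimum at ωB97M-V/def2-TZVP//B3LYP-D3(BJ)/def2-SVP in the gas phase was 15.0 kcal/mol too high.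

The count can begin elsewhere. The minimum at the reactant end of the path is a starting point of its own. Taken from there, the path shows a barrier of 14.1 kcal/mol in electronic energy above the minimum at the reactant end of the path at ωB97M-V/def2-TZVP//B3LYP-D3(BJ)/def2-SVP in the gas phase.

The energy also depends on the method applied to the same geometries. The barrier in electronic energy above the reactant at its lowest located minimum in the gas phase, always with the saddle point and the minima on both sides as optimised at B3LYP-D3(BJ)/def2-SVP, comes to 12.0 kcal/mol at B3LYP-D3(BJ)/def2-SVP, 11.6 kcal/mol at B3LYP-D3(BJ)/6-31G(d), 14.5 kcal/mol at M06-2X/6-31G(d), 14.0 kcal/mol at PBE0-D3(BJ)/def2-TZVP and 14.0 kcal/mol at ωB97M-V/def2-TZVP. Each alternative can then be set against the method of the geometries. For the first alternative, in electronic energy in the gas phase, the change from B3LYP-D3(BJ)/def2-SVP to B3LYP-D3(BJ)/6-31G(d)//B3LYP-D3(BJ)/def2-SVP moves the barrier, counted from the reactant at its lowest located minimum, by 0.4 kcal/mol, which counts as about the same. Turning to the second, in electronic energy in the gas phase, the change from B3LYP-D3(BJ)/def2-SVP to M06-2X/6-31G(d)//B3LYP-D3(BJ)/def2-SVP raises the barrier, counted from the reactant at its lowest located minimum, by 2.5 kcal/mol. And for the third, in electronic energy in the gas phase, the change from B3LYP-D3(BJ)/def2-SVP to PBE0-D3(BJ)/def2-TZVP//B3LYP-D3(BJ)/def2-SVP raises the barrier, counted from the reactant at its lowest located minimum, by 2.1 kcal/mol.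

The step leads to the diene `C=C(C(=C)C(F)(F)F)c1ccccc1F` and to `N#N`. The path closes with a reaction energy in electronic energy between the minima at the two ends of the path at ωB97M-V/def2-TZVP//B3LYP-D3(BJ)/def2-SVP in the gas phase that comes to -36.1 kcal/mol. The method of the geometries returns a reaction energy in electronic energy between the minima at the two ends of the path at B3LYP-D3(BJ)/def2-SVP in the gas phase that comes to -30.7 kcal/mol. The separate molecules show a reaction energy in electronic energy between the separate, relaxed molecules of the two sides at ωB97M-V/def2-TZVP//B3LYP-D3(BJ)/def2-SVP in the gas phase that comes to -35.2 kcal/mol. The blind forecast of -42.0 kcal/mol for the reaction energy in electronic energy between the separate, relaxed molecules of the two sides at ωB97M-V/def2-TZVP//B3LYP-D3(BJ)/def2-SVP in the gas phase was 6.8 kcal/mol too low.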